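The structures as drawn, `c1(C(F)(F)F)[c:4]c(c(cc1)C)N(C[CH:7]=[CH2:2])C(=O)[C@H]1N(CCC1)S(c1cccc2c1nccc2)(=O)=O>>[CH:7]1[CH2:2][c:4]2c(ccc(c2N(C([C@@H]2CCCN2S(=O)(=O)c2cccc3c2nccc3)=O)C1)C)C(F)(F)F`, put two substituted ring carbons on either side of the radical centre C4: one carries the trifluoromethyl group, the other the amide nitrogen. That nitrogen also bears the acyl group of a proline unit, whose ring nitrogen holds a sulfonyl group with a quinoline ring system, and the allyl group, whose methylene is attached to C7. C7 is doubly bonded to the terminal methylene carbon C2. A methyl group stands on the aromatic ring next to the carbon that carries the nitrogen.

In kind, the step is a six-membered ring closure by an aryl radical on an allyl group.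

C2-C4 forms, and C2-C7 falls to a single bond. In the product, C7 carries the radical centre and is bonded to C2 and to the methylene on nitrogen. The acyl group lies outside the new ring.

Two questions of geometry are open. How far apart do C2 and C4 stand at the transition state? And how long is C2-C7 at that point, set against its length in the reactant and in the product?

The calculation places C2-C4 measuring 2.36 Å in the transition state, with C2-C7 measuring 1.34 Å at the saddle. Beside these values stand C2-C7 measuring 1.32 Å at the path's reactant end and C2-C7 measuring 1.49 Å at the product end of the path, along with C2-C4 measuring 1.52 Å at the path's product end.

What remains is the energy: what is the barrier, and where does the step finish? For these energies, values are gas-phase free energy (low modes treated after Grimme, 1 atm and 298 K), measured from the starting minimum. The source of structures and energies is OrbMol v2, a neural network potential. For this ring closure the computation returns a barrier of 5.8 kcal/mol. The balance of the step is a -34.9 kcal/mol reaction energy, between the minima at either end. A single initial conformer lies behind the barrier. The potential approximates ωB97M-V with def2-TZVPD.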